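Student: When these two molecules join up to make the bicyclic product, where along the path does the top of the hill lie, and how are the two new bonds doing at each point?

Tutor: Let us begin with what the drawings show. The first partner is `F[C:4](=[CH2:8])[CH:2]=[O:7]`. Its carbon C4 bears a fluorine, carries a double bond to the methylene end C8, and is joined by a single bond to the aldehyde carbon C2, which in turn is doubly bonded to O7. The chain O7, C2, C4, C8 thus holds two double bonds separated by one single bond. The second partner is `C1C[CH:1]=[CH:5]O1`, a five-membered ring with one oxygen in it. Its only double bond runs between C1 and C5, and C5 is the carbon attached directly to the ring oxygen, while C1 has a methylene group as its ring neighbour.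

Now look at the product, `F[C:4]1=[CH:2][O:7][C@H:1]2CCO[C@H:5]2[CH2:8]1`. The bond C8-C5 forms and the bond O7-C1 forms, so a new six-membered ring is fused onto the five-membered one. Within the chain of the fluorinated partner, C8-C4 drops to a single bond, C2-O7 drops to a single bond, and C4-C2 rises to a double bond. In the other partner, C5-C1 drops to a single bond. At the transition state the reacting atoms form a ring of six atoms, and the arrangement studied is the exo one.

That leaves your questions. How high is the hill? Where on the path is its top? How do C8-C5 and O7-C1 stand at each point? Two conventions are needed before any number: energies are given in electronic energy at B3LYP-D3(BJ)/def2-SVP in the gas phase, unless something else is named, and a barrier is counted from the complex of the two partners; and by bond order is meant the Wiberg bond order in the IAO basis.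

We walk from the reactant end. The thing to look at is the pair of gaps, C8 to C5 and O7 to C1, beside the energy at the same place. In the calculation, 27% into the stretch of the path in which the bonds change, the electronic energy at B3LYP-D3(BJ)/def2-SVP in the gas phase stands at 21.1 kcal/mol above the complex of the two partners; C8-C5 is 2.31 Å long (bond order 0.18), O7-C1 is 2.28 Å long (0.14).

Next, where is the top? Computed along this path, the transition state comes at 47% of the stretch of the path in which the bonds change. Seen through the bonds themselves, judged by how far the bond changes have come, the transition state is central. The climb to that point comes out as a barrier of 26.3 kcal/mol in electronic energy above the complex of the two partners at B3LYP-D3(BJ)/def2-SVP in the gas phase. On the same geometries, a second method yields a barrier of 31.5 kcal/mol in electronic energy above the complex of the two partners at ωB97M-V/def2-TZVP//B3LYP-D3(BJ)/def2-SVP in the gas phase.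

Now for the two new bonds, each taken by itself. For the carbon-carbon one, C8-C5 reaches half of its change at 49% of the stretch of the path in which the bonds change. For the carbon-oxygen one, O7-C1 reaches half of its change at 57% of that stretch. As for the shape of the whole journey, the path has a single stage.

What remains is the product end, where the same two distances and the energy are again the things to read. There, 100% into the stretch of the path in which the bonds change, the electronic energy at B3LYP-D3(BJ)/def2-SVP in the gas phase stands at 12.0 kcal/mol below the complex of the two partners; C8-C5 is 1.58 Å long (bond order 0.95), O7-C1 is 1.57 Å long (0.87).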